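What do the drawn structures say before any number is asked for? The reactant `C[C:9]1=[C:7](N)C[CH2:6][C:5]([OH:1])=[CH:3]1` is a six-membered carbocycle. C5 carries the hydroxyl group through O1 and is joined to the methylene carbon C6 on one side and to C3 on the other. C9 carries a methyl group, and C7 carries the amino group. The drawn double bonds lie between C5 and C3 and between C9 and C7.

The product `[H]/[O+:1]=[C-:5]\[CH:3]=[C:9](\C)[C:7]1(N)C[CH2:6]1` holds a three-membered ring, made of C7, C6 and the unlabelled methylene carbon that already linked them. For that ring to exist, C6-C7 forms. C6-C5 breaks, so the six-membered ring is opened and C5 ends up with only O1 and C3 as neighbours. In the drawing, C5 bears a formal negative charge and O1 a formal positive one. C5-O1 rises to a double bond, C5-C3 drops to a single bond, C7-C9 drops to a single bond, and C9-C3 rises to a double bond. At the saddle point the reacting atoms form a ring of five atoms.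

How high is the climb for such a shift of C6, and how does the figure respond to the level that is asked? A convention is needed ahead of any energy: energies are given in electronic energy at B3LYP-D3(BJ)/def2-SVP in the gas phase, unless something else is named, and a barrier is counted from the minimum at the reactant end of the path. The calculation gives a 102.6 kcal/mol barrier in electronic energy above the minimum at the reactant end of the path at B3LYP-D3(BJ)/def2-SVP in the gas phase. Where does the product end lie? The calculation puts it at a reaction energy of 78.9 kcal/mol in electronic energy between the minima at the two ends of the path at B3LYP-D3(BJ)/def2-SVP in the gas phase.

These values belong to the level that found the geometries. What does the neighbouring level return as a single point on the same structures? It returns a 102.4 kcal/mol barrier in electronic energy above the minimum at the reactant end of the path at B3LYP/def2-SVP//B3LYP-D3(BJ)/def2-SVP in the gas phase. Held beside the starting value, set against B3LYP-D3(BJ)/def2-SVP, B3LYP/def2-SVP//B3LYP-D3(BJ)/def2-SVP moves the barrier, counted from the minimum at the reactant end of the path, by 0.2 kcal/mol, which counts as about the same, both in electronic energy in the gas phase. For the product end the calculation gives a reaction energy of 78.4 kcal/mol in electronic energy between the minima at the two ends of the path at B3LYP/def2-SVP//B3LYP-D3(BJ)/def2-SVP in the gas phase.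

What remains is the third level. The calculation gives a 102.8 kcal/mol barrier in electronic energy above the minimum at the reactant end of the path at M06-2X/def2-TZVP//B3LYP-D3(BJ)/def2-SVP in the gas phase. The product end comes out with a reaction energy of 75.2 kcal/mol in electronic energy between the minima at the two ends of the path at M06-2X/def2-TZVP//B3LYP-D3(BJ)/def2-SVP in the gas phase. As for the barrier, set against B3LYP-D3(BJ)/def2-SVP, M06-2X/def2-TZVP//B3LYP-D3(BJ)/def2-SVP moves the barrier, counted from the minimum at the reactant end of the path, by 0.2 kcal/mol, which counts as about the same, both in electronic energy in the gas phase.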